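The bonds we have to make and break are all on this drawing, which we put up on the board: `COC(=O)[CH:9]=[N+:1]=[N-:3].CC(=O)N(C)C[C:8]#[CH:4]>>COC(=O)[C@H:9]1[N:1]=[N:3][C:8](CN(C)C(C)=O)=[CH:4]1`. Two bonds form, C9-C4 and N3-C8. C9-N1 drops to a single bond, and C4-C8 goes from a triple bond to a double bond.

The step drawn here, read from left to right, is a 1,3-dipolar cycloaddition of a diazo compound to an alkyne.

Let us read the product. C9 keeps its hydrogen and the ester group, C8 keeps the methylene group that leads to the amide nitrogen, and C4 keeps its hydrogen. C9, N1, N3, C8 and C4 now make up a five-membered ring.

We have one saddle point to talk about. There the reacting atoms form a ring of five atoms, and the carbonyl group of the ester on C9 is s-trans, with its oxygen on the side of its bond to C9 away from the double bond C9-N1. The saddle point and the minima on both sides are optimised at B3LYP-D3(BJ)/def2-SVP. Every other level on our board is a single point on those same geometries: B3LYP-D3(BJ)/def2-TZVP, M06-2X/def2-TZVP and ωB97X-D/def2-TZVP.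

Our questions are plain. How high is the barrier at the level of the optimisation? What does a change of basis set do to that number, and what does a change to each of the other two levels do? And what is the reaction energy at each level?

Before we write down any energy, we agree on our terms: the setting, unless another is named: electronic energy, B3LYP-D3(BJ)/def2-SVP, the gas phase, with a barrier measured from the separated molecules.

We start with the single point that swaps only the basis set. With B3LYP-D3(BJ)/def2-SVP as the reference, B3LYP-D3(BJ)/def2-TZVP//B3LYP-D3(BJ)/def2-SVP gives a barrier, counted from the separated molecules, that is 4.5 kcal/mol higher, in electronic energy in the gas phase. The next line on the board has another functional with that same basis set. With B3LYP-D3(BJ)/def2-SVP as the reference, M06-2X/def2-TZVP//B3LYP-D3(BJ)/def2-SVP gives a barrier, counted from the separated molecules, that is 8.1 kcal/mol higher, in electronic energy in the gas phase. The last line has a third functional, again with that basis set. With B3LYP-D3(BJ)/def2-SVP as the reference, ωB97X-D/def2-TZVP//B3LYP-D3(BJ)/def2-SVP gives a barrier, counted from the separated molecules, that is 8.6 kcal/mol higher, in electronic energy in the gas phase.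

Now we write the barriers themselves, line by line. The level of the optimisation gives a 12.9 kcal/mol barrier above the separated molecules, in electronic energy at B3LYP-D3(BJ)/def2-SVP in the gas phase. The first single point on our list comes to a 17.4 kcal/mol barrier above the separated molecules, in electronic energy at B3LYP-D3(BJ)/def2-TZVP//B3LYP-D3(BJ)/def2-SVP in the gas phase. The second comes to a 21.0 kcal/mol barrier above the separated molecules, in electronic energy at M06-2X/def2-TZVP//B3LYP-D3(BJ)/def2-SVP in the gas phase. The third comes to a 21.5 kcal/mol barrier above the separated molecules, in electronic energy at ωB97X-D/def2-TZVP//B3LYP-D3(BJ)/def2-SVP in the gas phase.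

Now the other end of the path, the five-membered ring against the two molecules we began with. The level of the optimisation has a reaction energy of -48.6 kcal/mol between the separate, relaxed molecules of the two sides, in electronic energy at B3LYP-D3(BJ)/def2-SVP in the gas phase. On the first single point we find a reaction energy of -42.5 kcal/mol between the separate, relaxed molecules of the two sides, in electronic energy at B3LYP-D3(BJ)/def2-TZVP//B3LYP-D3(BJ)/def2-SVP in the gas phase. The second line carries a reaction energy of -45.0 kcal/mol between the separate, relaxed molecules of the two sides, in electronic energy at M06-2X/def2-TZVP//B3LYP-D3(BJ)/def2-SVP in the gas phase. The third line carries a reaction energy of -48.6 kcal/mol between the separate, relaxed molecules of the two sides, in electronic energy at ωB97X-D/def2-TZVP//B3LYP-D3(BJ)/def2-SVP in the gas phase.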